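`N#CC[CH2:1][C:4](=O)[CH:8]=[N+:2]=[N-:7]>>N#CC[CH2:1][CH:8]=[C:4]=O.[N:2]#[N:7]`

`O=[C:4]([CH:8]=[N+:2]=[N-:7])[CH2:1]C1OCCO1>>[N:7]#[N:2].O=[C:4]=[CH:8][CH2:1]C1OCCO1`

One class holds both reactions shown: taken from left to right as drawn, either one is a Wolff rearrangement.

The cyanomethyl member and the 1,3-dioxolan-2-yl member differ in one place, the group on C1. In the cyanomethyl member that group is a methylene carrying a cyano group; in the 1,3-dioxolan-2-yl member it is a saturated ring. That ring has five atoms, two of them oxygen, and it is attached through the carbon between the two oxygen atoms. On the left-hand side of each reaction stands one molecule, a diazo ketone: the carbonyl carbon C4 is bonded to C1 and to C8, and C8 carries the diazo unit, N2 and N7. On the right-hand side stand two molecules: dinitrogen, made up of N2 and N7, and a ketene in which C1 is bonded to C8 and C8 to C4. In both reactions C1-C8 is a new bond, C1-C4 breaks and C8-N2 breaks. C4-C8 rises to a double bond, and N2-N7 rises to a triple bond. The changed group stands on C1 on both sides, directly on an atom whose bonds change.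

Reaction energies are ranked with their signs, the more negative being the lower, and not ranked at 1.0 kcal/mol or less apart; the level B3LYP-D3(BJ)/def2-SVP and the gas phase are common to the four reaction energies; either member's reaction energy is a difference between the separate, relaxed molecules of the two sides: right-hand side less left-hand side; reactants and products keep the structures optimised at B3LYP-D3(BJ)/def2-SVP, where their harmonic frequencies are computed as well; in the free energies the temperature is 298.15 K and each molecule is an ideal gas at 1 atm; one molecule ends as two in both reactions: translation and rotation are gained at the cost of vibration, a gain of entropy that the free energy counts and the electronic energy does not.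

The cyanomethyl member's reaction energy in electronic energy amounts to -21.4 kcal/mol, the 1,3-dioxolan-2-yl member's to -23.7 kcal/mol, so that the 1,3-dioxolan-2-yl member lies 2.3 kcal/mol lower.

In free energy the reaction energy of the cyanomethyl member is -33.3 kcal/mol and that of the 1,3-dioxolan-2-yl member -36.0 kcal/mol; the difference comes to 2.7 kcal/mol, and the lower value belongs to the 1,3-dioxolan-2-yl member.

The difference, the 1,3-dioxolan-2-yl member's reaction energy less the cyanomethyl member's, is what a formal exchange would cost or give: the 1,3-dioxolan-2-yl member's reaction forwards together with the cyanomethyl member's backwards.

From electronic energy to free energy, -11.9 kcal/mol is the shift of the cyanomethyl member's reaction energy and -12.3 kcal/mol that of the 1,3-dioxolan-2-yl member's; the difference was -2.3 kcal/mol and becomes -2.7 kcal/mol: a change of 0.4 kcal/mol.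

From 108 reactions of this class 135 pairs were formed and counted: by size, reaction energies shift by 12.5 kcal/mol in the median and differences change by 0.4 kcal/mol; eight in ten differences change by no more than 0.7 kcal/mol; a lower member is named in electronic energy in 63 pairs; in free energy that member stays lower in 48, gives way in none, and the call is too close in 15; this pair is one of the pairs counted for the class.

On a further pair from this class, the difference in free energy can be put equal to the one in electronic energy, a rule that is off by 0.7 kcal/mol or less eight times out of ten; in 48 of the 63 ranked pairs the lower member stays the same; a difference changes by 0.4 kcal/mol in the median, a reaction energy on its own shifts by 12.5 kcal/mol: at least twice as much; the counts compare one setting with the other and give no verdict on the harmonic treatment.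

This pair: a change of 0.4 kcal/mol in the difference, within the 0.7 kcal/mol that covers eight pairs in ten; the 1,3-dioxolan-2-yl member stays the lower member, in electronic energy and in free energy.

How often such an estimate holds was counted on some computed cases of the class; for further cases it may hold less often.

B3LYP-D3(BJ)/def2-SVP puts the electronic reaction energies too high: on the same geometries ωB97M-V/def2-TZVP gives -32.3 kcal/mol for the cyanomethyl member and -35.3 kcal/mol for the 1,3-dioxolan-2-yl member.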